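Four bonds change in this step, and I can read all of them off the drawing: `CO[C:4]1=[N:2][C@H:6](c2cccc(C#N)c2)[CH2:8]1>>CO[C:4](/[N:2]=[CH:6]/c1cccc(C#N)c1)=[CH2:8]`. C8-C6 breaks. C8-C4 rises to a double bond. N2-C6 rises to a double bond. C4-N2 drops to a single bond. The reactant holds a four-membered ring made of N2, C4, C8 and C6, and the product has lost that ring and is an open chain. The methoxy group stays on C4 and the cyanophenyl ring stays on C6, while C8 ends up as a methylene end. The step drawn here, read from left to right, is a four-electron ring opening of a 1-azetine.

The saddle point and the minima on both sides were optimised at B3LYP-D3(BJ)/def2-SVP, and every other level here is a single point on those geometries. As someone who makes small rings, I have two plain questions about this result. How high is the barrier to opening this ring? And how far does that figure differ from one level to the next?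

Before any figure, energies are given in electronic energy at B3LYP-D3(BJ)/def2-SVP in the gas phase, unless something else is named, and a barrier is counted from the reactant at its lowest located minimum.

Take the dispersion term first, the one piece of the method that can be switched off on its own: at B3LYP-D3(BJ)/def2-SVP, in electronic energy, the D3(BJ) dispersion term moves the barrier, counted from the reactant at its lowest located minimum, by 0.1 kcal/mol, which counts as about the same. Two further levels remain, and each brings another functional and another basis set. Going from B3LYP-D3(BJ)/def2-SVP to ωB97M-V/def2-TZVP//B3LYP-D3(BJ)/def2-SVP, in electronic energy in the gas phase, raises the barrier, counted from the reactant at its lowest located minimum, by 5.2 kcal/mol. The remaining level uses the same basis set with a functional of its own, and going from B3LYP-D3(BJ)/def2-SVP to ωB97X-D/def2-TZVP//B3LYP-D3(BJ)/def2-SVP, in electronic energy in the gas phase, raises the barrier, counted from the reactant at its lowest located minimum, by 5.8 kcal/mol.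

Now the barriers themselves, in the same order. The starting point is a barrier in electronic energy above the reactant at its lowest located minimum at B3LYP-D3(BJ)/def2-SVP in the gas phase that comes to 29.5 kcal/mol. With the dispersion term switched off, the calculation has a barrier in electronic energy above the reactant at its lowest located minimum at B3LYP/def2-SVP//B3LYP-D3(BJ)/def2-SVP in the gas phase that comes to 29.4 kcal/mol. The next single point delivers a barrier in electronic energy above the reactant at its lowest located minimum at ωB97M-V/def2-TZVP//B3LYP-D3(BJ)/def2-SVP in the gas phase that comes to 34.7 kcal/mol. The remaining one delivers a barrier in electronic energy above the reactant at its lowest located minimum at ωB97X-D/def2-TZVP//B3LYP-D3(BJ)/def2-SVP in the gas phase that comes to 35.3 kcal/mol.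

A chemist also wants to know the balance between the two ends of the step, the four-membered ring compound on one side and the open chain on the other. Does the sign of that balance stay the same at all four levels? The first figure is a reaction energy of -5.2 kcal/mol in electronic energy between the separate, relaxed molecules of the two sides at B3LYP-D3(BJ)/def2-SVP in the gas phase. Then comes a reaction energy of -5.8 kcal/mol in electronic energy between the separate, relaxed molecules of the two sides at B3LYP/def2-SVP//B3LYP-D3(BJ)/def2-SVP in the gas phase. The two remaining single points give a reaction energy of 1.8 kcal/mol in electronic energy between the separate, relaxed molecules of the two sides at ωB97M-V/def2-TZVP//B3LYP-D3(BJ)/def2-SVP in the gas phase and a reaction energy of 2.0 kcal/mol in electronic energy between the separate, relaxed molecules of the two sides at ωB97X-D/def2-TZVP//B3LYP-D3(BJ)/def2-SVP in the gas phase.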